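Exam question: how does the thiosulfinate `C[CH2:5][S:9][S@:3](=[O:2])CC(=O)OC` come apart along the path of this step, and how high is its barrier?

S3 carries O2, S9 and a methylene group that leads on to the ester group. S9 is joined to C5, and C5 bears a methyl group, a further hydrogen and H5. The reaction as drawn is `COC(=O)C[S@:3]([S:9][CH2:5]C)=[O:2]>>C[CH:5]=[S:9].COC(=O)C[S:3][OH:2]`. As drawn, from left to right, this step is a syn elimination of a thiosulfinate over five centres, giving a thiocarbonyl compound and a sulfenic acid. Two species stand on the right: the thiocarbonyl compound `C[CH:5]=[S:9]` holds C5 and S9, and the sulfenic acid `COC(=O)C[S:3][OH:2]` holds S3, O2, H5 and the ester group.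

Reading the two sides against each other gives the changes. One bond forms and two break: H5-O2 forms, H5-C5 breaks and S9-S3 breaks. C5-S9 rises to a double bond, and S3-O2 drops to a single bond. The ester group, its methylene link and the methyl group on C5 keep all their drawn bonds. H5 passes from C5 to O2, and O2 stays on S3. S9 parts from S3 and stays on C5. The atoms H5, O2, S3, S9 and C5 make up the ring of five atoms at the transition state.

The path itself is a matter for the calculation. Charges are IAO charges and bond orders are Wiberg bond orders in the IAO basis. Here the level is B3LYP-D3(BJ)/def2-SVP in the gas phase, energies are told in electronic energy and a barrier is measured from the minimum at the reactant end of the path, save where something else is named.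

The bonds to look at along the path are H5-O2, H5-C5 and S9-S3. 2% into the stretch of the path in which the bonds change, the electronic energy at B3LYP-D3(BJ)/def2-SVP in the gas phase stands at 4.1 kcal/mol above the minimum at the reactant end of the path; H5-O2 is 1.92 Å long (bond order 0.06), H5-C5 is 1.11 Å long (0.88), S9-S3 is 2.34 Å long (0.69).

Where does the transition state lie? The transition state comes at 44% of the stretch of the path in which the bonds change.

How far have the three forming and breaking bonds come there? Early or late is judged here by the bond orders: on average the three forming and breaking bonds have come 51% of their way at the transition state (early under 40%, late over 60%), which makes it central; the place on the way, in per cent of the stretch, is a second measure.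

How high is the barrier at that point? The calculation puts the climb at a 17.0 kcal/mol barrier at B3LYP-D3(BJ)/def2-SVP in the gas phase, in electronic energy, above the minimum at the reactant end of the path. Beside it stands a 29.9 kcal/mol barrier at ωB97M-V/def2-TZVP//B3LYP-D3(BJ)/def2-SVP in the gas phase, in electronic energy, above the minimum at the reactant end of the path.

The path has a single stage.

Beyond the transition state, the atoms to read are again H5, O2, C5, S9 and S3. 99% into the stretch of the path in which the bonds change, the electronic energy at B3LYP-D3(BJ)/def2-SVP in the gas phase stands at 6.5 kcal/mol above the minimum at the reactant end of the path; H5-O2 is 0.98 Å long (bond order 0.81), H5-C5 is 2.05 Å long (0.05), S9-S3 is 3.04 Å long (0.09). For the whole step the calculation gives a 5.5 kcal/mol reaction energy at B3LYP-D3(BJ)/def2-SVP in the gas phase, in electronic energy, between the minima at the two ends of the path. The def2-SVP basis is too small for the bonds of oxidised sulfur. With the geometries unchanged, a better level, ωB97M-V/def2-TZVP, gives this step a reaction energy of +14.1 kcal/mol.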